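`C[C:5]1(C)[CH:9]2[C:3]1(N)[C:4]2(N)N`

Four carbons form the ring in which every bond changes: C3, C4, C9 and C5. What has to be known about them is how they are bonded in each drawing. The reactant `C[C:5]1(C)[CH:9]2[C:3]1(N)[C:4]2(N)N` is a bicyclic cage of exactly these four carbons. C3-C9 is the bond shared by two three-membered rings, one closed by C5 and the other by C4. In the product `C[C:5](C)=[C:3](N)[CH:9]=[C:4](N)N` the cage is gone and the same four carbons lie in an open chain. The whole step is `C[C:5]1(C)[CH:9]2[C:3]1(N)[C:4]2(N)N>>C[C:5](C)=[C:3](N)[CH:9]=[C:4](N)N`.

Which bonds must go? C3-C4 breaks, and C5-C9 breaks. These two stand opposite each other in the ring of four, one in each small ring. In return, C3-C5 rises to a double bond and C4-C9 rises to a double bond. The central bond is drawn single on both sides.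

What sits on the reacting atoms? C5 bears two methyl groups, C3 one amino group, C4 two amino groups, and C9 a lone hydrogen. The two breaking bonds therefore have different surroundings, and the drawings alone cannot say whether they share the change evenly. How long is each at the saddle point?

In the calculated geometry, C5-C9 at the transition state, 2.19 Å, is longer than C3-C4, 1.59 Å. A length is only one witness. What do the bond orders say? A definition is needed beforehand: by bond order is meant the Wiberg bond order in the IAO basis, by charge the IAO charge, at B3LYP-D3(BJ)/def2-SVP on the data set's geometries. On that scale the bond order of C3-C4 at the transition state, 0.79, is larger than that of C5-C9, 0.52. Set against what each bond has to give up, C3-C4 stands at 19% of its change in bond order at the transition state, and C5-C9 stands at 35% of its change in bond order. The calculation's comparison of the pair is plain: C5-C9 is further along than C3-C4 at the transition state.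

What of the bonds that gain? The calculation gives a bond order of 1.20 for C3-C5 at the transition state and a bond order of 1.07 for C4-C9. For the central bond it gives a bond order of 0.84 for C3-C9.

Which side does the saddle point look like? By the calculation, on average the two breaking bonds stand at 27% of their change in bond order, and the saddle point is early.

Where does charge gather when one bond has changed by a greater share than the other? The calculation places -0.35 e on C9 at the transition state and 0.21 e on C4.

Only now does the height matter, and an energy means nothing until its convention is fixed: barriers are counted from the reactant as the data set optimised it on its own; unless something else is named they are given in electronic energy, in the gas phase, at B3LYP-D3/TZVP. The energies are the RGD1 data set's own, at B3LYP-D3/TZVP; the set assigned the saddle point to this reaction with a trained classifier and reports no path followed from it at a DFT level; bond orders and charges are ours, at B3LYP-D3(BJ)/def2-SVP on the data set's geometries. The data set lists this step in the opposite direction: the side told here as the reactant is the one that it lists as the product, and the barrier told here is counted from the data set's own energies of the saddle point and of that side.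

How high is the climb out of the cage? The calculation gives a barrier of 38.5 kcal/mol in electronic energy at B3LYP-D3/TZVP in the gas phase (above the reactant as the data set optimised it on its own). How do the two sides compare? The calculation gives a reaction energy in electronic energy at B3LYP-D3/TZVP in the gas phase (between the molecules of the two sides, each as the data set optimised it on its own) that comes to -46.4 kcal/mol. And what does closing the open chain back into the cage cost? For that direction the calculation gives an 84.9 kcal/mol reverse barrier in electronic energy at B3LYP-D3/TZVP in the gas phase (above the product as the data set optimised it on its own).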